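A: How high is the barrier for this amide to turn?

B: Start with the drawing: `C1CNCCN1c1cc(n2nc(-c3c[c:1]([NH:2][C:3](CN)=[O:6])[cH:5]c(c3)O)sc2n1)=O`. The moving part is C3-N2, which joins the carbonyl carbon C3 to N2, and N2 also carries H2 and the aromatic ring through C1. The step is a turn about the bond from carbon to nitrogen of an N-aryl amide.

A: Where do the figures come from?

B: Energies and structures were obtained with a neural network potential, OrbMol v2.

A: Before the figures, tell me the forecast.

B: It was a blind one: the forecaster had the drawing, the kind of step and a note on the starting form, and no number.

The forecaster read the starting form as the less favoured cis-type amide, with the ring on the same side as the aminomethyl arm, and took it for the higher minimum, with the step running downhill. The final form, it reasoned, relieved crowding between ring and arm and let the ring stay coplanar with the amide, with a weak contact between O6 and the hydrogen at C5. It also saw H2 able to lean toward the amine nitrogen in a hydrogen-bonded contact that the starting form could not offer. The barrier, in its view, came from breaking the overlap between the lone pair on N2 and the carbonyl. The aryl group already drew on that lone pair, and the electron-poor heteroaromatic substitution on the ring weakened the amide resonance further, so it judged the climb from the higher form to be moderate. At the saddle point it pictured N2 going pyramidal and losing double-bond character, with C3-N2 stretching toward a single bond between an acyl carbon and an amine nitrogen.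

A: Now the calculation.

B: The zero is the starting minimum, in gas-phase electronic energy. The calculation gives an 11.6 kcal/mol barrier. The path was traced from one starting conformer. The guess for the barrier, 12.0 kcal/mol, turned out 0.4 kcal/mol too high.

A: And the end of the path?

B: Counted from the start, the final form is 1.4 kcal/mol lower. The forecast of -5.0 kcal/mol for the end minus the start came out 3.6 kcal/mol too low. The profile also holds a barrier of 13.0 kcal/mol for the way back.

A: Which groups change sides?

B: H2 and C1 trade places: H2 is on the side of O6 in the starting form, C1 in the final form. The torsion O6-C3-N2-H2 reads 73° at the top of the barrier, against about 5° in the starting form and about 175° in the final form. In the starting form the torsion O6-C3-N2-C1 is about 175°, at the top of the barrier -60°, in the final form about 0°. At the top of the barrier both groups on N2 lean toward O6, one on each face of the carbonyl plane.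

A: What does the axis do?

B: C3-N2 moves from 1.38 Å in the starting form to 1.45 Å at the top of the barrier and to 1.37 Å in the final form. On the axis at the transition state the forecaster named 1.43 Å, which is 0.02 Å too short. C3-O6 reads 1.20 Å at the top of the barrier, against 1.21 Å in the starting form and 1.21 Å in the final form. The sum of the three bond angles at N2 is 359° in the starting form, about 345° at the top of the barrier and 360° in the final form.

A: Does anything else move?

B: A turn about N2-C1 comes with the motion. In the starting form the tilt about N2-C1, counted from flat, is about 40°, at the top of the barrier about 30°, in the final form about 15°.

A: What was that program trained on?

B: OrbMol v2 was fitted to ωB97M-V/def2-TZVPD.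

A: Is there another route for the bond?

B: Just one of the two ways over the top was calculated.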